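`C[C@:9](O)([C:3]#[N:7])[C:5]#[CH:6]`

Same in both reactions: a carbon, C9, carries a methyl group, a cyano group (C3 and N7) and an ethynyl group (C5 and C6). Same in both: the cyano group leaves C9 through its carbon and arrives at C6 through its nitrogen. I write the step out for the hydroxy case: `C[C@:9](O)([C:3]#[N:7])[C:5]#[CH:6]>>C[C:9](O)=[C:5]=[CH:6][N+:7]#[C-:3]`. And for the hydrogen case: `C[C@H:9]([C:3]#[N:7])[C:5]#[CH:6]>>C[CH:9]=[C:5]=[CH:6][N+:7]#[C-:3]`. C6-N7 forms and C9-C3 breaks. C9-C5 rises to a double bond, and C5-C6 drops from a triple to a double bond. At the transition state the reacting atoms form a ring of five atoms.

One thing differs, the group on C9: hydrogen in `C#C[C@H](C)C#N`, hydroxy in `C#C[C@@](C)(O)C#N`. That group sits directly on an atom that loses a bond. What does the swap do to the barrier? Does it touch both bonds alike?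

I fix the convention now: barriers are counted from the minimum at the reactant end of the path; unless something else is named they are given in electronic energy, in the gas phase, at ωB97M-V/def2-TZVP//B3LYP-D3(BJ)/def2-SVP. In the calculation, going from the hydrogen member to the hydroxy member lowers the barrier in electronic energy above the minimum at the reactant end of the path at ωB97M-V/def2-TZVP//B3LYP-D3(BJ)/def2-SVP in the gas phase by 24.2 kcal/mol, from 93.9 kcal/mol to 69.7 kcal/mol.

On to the two transition states. The group stands on C9. The bond to ask about next is C9-C3. How long is it? In the optimised structures, C9-C3 at the transition state of the hydroxy member, 2.61 Å, is longer than that bond at the transition state of the hydrogen member, 2.51 Å. I want bond orders too: the bond orders are of Wiberg's kind, in the IAO basis, at B3LYP-D3(BJ)/def2-SVP. How far has C9-C3 come? Computed, the share of its change in bond order that C9-C3 has made at the transition state of the hydroxy member, 84%, is larger than that at the transition state of the hydrogen member, 78%.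

Then the new bond, C6-N7. How far has it come? Here the share of its change in bond order that C6-N7 has made at the transition state of the hydrogen member, 16%, is larger than that at the transition state of the hydroxy member, 8%. And its length? In the optimised structures, C6-N7 at the transition state of the hydrogen member, 2.31 Å, is shorter than that bond at the transition state of the hydroxy member, 2.52 Å.

Now I look inside each member. Which of the two bonds is further along? At the transition state of the hydrogen member, C6-N7 is less advanced than C9-C3, and C9-C3 is further along than C6-N7 at the transition state of the hydroxy member. Where on the path do the saddle points sit? By the calculation, the transition state is central in both members.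

Where does each step end? Computed, the reaction energy in electronic energy between the minima at the two ends of the path at ωB97M-V/def2-TZVP//B3LYP-D3(BJ)/def2-SVP in the gas phase for the hydroxy member, 9.3 kcal/mol, is lower than that for the hydrogen member, 15.4 kcal/mol.

Does the C6-N7 distance at the transition state go along with the barrier here?

In this pair the lower barrier in electronic energy above the minimum at the reactant end of the path at ωB97M-V/def2-TZVP//B3LYP-D3(BJ)/def2-SVP in the gas phase goes with the longer C6-N7 distance at the transition state.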